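The forecaster in this case saw the two sides of one reaction step, the bonds that change, the level and the medium. It saw no number of the calculation, neither an energy nor a length nor a charge. The step it had in front of it is this one: `CCCS(=O)(=O)[N:5]=[S@@:3](CC)[CH2:7][CH3:1]>>CCCS(=O)(=O)[NH:5][S:3]CC.[CH2:7]=[CH2:1]`.

As drawn, from left to right, this step is a syn elimination of a sulfilimine over five centres, the nitrogen taking the beta hydrogen, giving an alkene and a sulfenamide.

The drawing can be read directly. S3 bears one ethyl group, is joined to N5 by a double bond, and is joined through C7 to a second ethyl group whose end carbon is C1. N5 carries the propylsulfonyl group, and H1 stands on C1. Between the two sides, H1-N5 forms, H1-C1 breaks, C7-S3 breaks, S3-N5 drops to a single bond, and C1-C7 rises to a double bond.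

From these structures the forecaster reasoned that N5 would act as an internal base reaching over to H1. The forecaster expected N5 to be a better internal base than the oxygen of a sulfoxide, and that comparison should make the hydrogen transfer easier. The forecaster argued that the sulfonyl group on N5 would drain electron density from that nitrogen; it reasoned that this would temper the basicity and keep the barrier from being very low. The ethyl chain was thought to offer no extra push from conjugation in the forming alkene. A good internal base on an unactivated chain should give a barrier somewhat below that of a simple sulfoxide elimination, and the forecaster guessed one figure for it. The forecaster pictured a fairly synchronous transition state, central on the path. C7-S3 should be stretched past a normal bond yet not severed, and H1 should stand roughly midway between C1 and N5. A length was guessed for each of these two bonds.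

That is as much as the drawing was made to yield, and the calculation now takes over. Its energies come under one convention: unless something else is named, barriers are counted from the reactant at its lowest located minimum and given in electronic energy, in the gas phase, at ωB97M-V/def2-TZVP//B3LYP-D3(BJ)/def2-SVP. Ahead of the height itself stands the question of what a continuum medium does to it. For the polar medium, at B3LYP-D3(BJ)/def2-SVP, in electronic energy, a conductor-like polarizable continuum model of acetonitrile in place of the gas phase moves the barrier, counted from the reactant at its lowest located minimum, by 0.7 kcal/mol: the two values count as about the same. For the nonpolar one, at B3LYP-D3(BJ)/def2-SVP, in electronic energy, the SMD (solvation model based on density) continuum model of toluene in place of the gas phase moves the barrier, counted from the reactant at its lowest located minimum, by 0.8 kcal/mol: the two values count as about the same.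

Now the height across the functionals: the barrier in electronic energy above the reactant at its lowest located minimum in the gas phase, always with the saddle point and the minima on both sides as optimised at B3LYP-D3(BJ)/def2-SVP, comes to 28.3 kcal/mol at B3LYP-D3(BJ)/def2-SVP, 30.6 kcal/mol at B3LYP-D3(BJ)/def2-TZVP, 34.7 kcal/mol at M06-2X/6-31G(d), 32.2 kcal/mol at PBE0-D3(BJ)/def2-TZVP and 36.2 kcal/mol at ωB97M-V/def2-TZVP. The blind forecast of 27.0 kcal/mol for the barrier in electronic energy above the reactant at its lowest located minimum at ωB97M-V/def2-TZVP//B3LYP-D3(BJ)/def2-SVP in the gas phase proved 9.2 kcal/mol too low. The balance of the whole step is a reaction energy of 7.4 kcal/mol between the separate, relaxed molecules of the two sides, in electronic energy at ωB97M-V/def2-TZVP//B3LYP-D3(BJ)/def2-SVP in the gas phase.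

The geometry of the saddle point is the next question. The atoms H1, C1, C7 and S3 define one dihedral, and the optimised structure has an angle H1-C1-C7-S3 of -2° at the transition state. On the sulfur side, the path opens with a C7-S3 distance of 1.82 Å at the reactant end of the path and reaches a C7-S3 distance of 2.40 Å at the transition state. The forecast of 2.35 Å for C7-S3 proved 0.05 Å too short, which counts as a hit. On the carbon side of the migrating hydrogen, the path opens with an H1-C1 distance of 1.10 Å at the reactant end of the path and reaches an H1-C1 distance of 1.29 Å at the transition state. On its nitrogen side, the saddle point has an H1-N5 distance of 1.41 Å. The forecast of 1.35 Å for H1-N5 proved 0.06 Å too short, which counts as a hit. The path closes with an H1-N5 distance of 1.02 Å at the product end of the path.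

Lengths alone leave open how far each bond has come, and a second measure serves there: by bond order is meant the Wiberg bond order in the IAO basis, by charge the IAO charge, at B3LYP-D3(BJ)/def2-SVP. The saddle point has H1-N5 with a bond order of 0.36 at the transition state, H1-C1 with a bond order of 0.53 and C7-S3 with a bond order of 0.44. Beside these stands C1-C7 with a bond order of 1.37. The bond order of C7-S3 at the transition state, 0.44, is smaller than that of H1-C1, 0.53.

The charges are best read atom by atom, each end of the comparison beside the other. For sulfur the calculation has 0.88 e on S3 at the reactant end of the path against 0.50 e on S3 at the transition state. For the nitrogen the pair is -1.01 e on N5 at the reactant end of the path against -0.84 e on N5 at the transition state. For the carbon leaving sulfur the pair is -0.33 e on C7 at the reactant end of the path against -0.22 e on C7 at the transition state.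

There remains the position of the saddle point on the path, which the bond orders express as shares of each bond's change. Here H1-N5 stands at 42% of its change in bond order, H1-C1 stands at 45% of its change in bond order and C7-S3 stands at 53% of its change in bond order. H1-C1 and H1-N5 are about equally far along at the transition state. Over the set, the three forming and breaking bonds have made 46% of their change in bond order on average at the transition state. The blind forecast that the transition state would be central holds: this is a central transition state.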